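`C[C:1]#[N+:4][C-:5](c1ccncc1)[CH:8]=[CH2:7]`

A methyl group sits on C1, and C5 carries two groups: a pyridine ring, joined through the ring carbon opposite its nitrogen, and a vinyl group made up of C8 and C7. N4 stands between C1 and C5. The reaction as drawn is `C[C:1]#[N+:4][C-:5](c1ccncc1)[CH:8]=[CH2:7]>>C[C:1]1=[N:4][C:5](c2ccncc2)=[CH:8][CH2:7]1`. As drawn, from left to right, this step is a 1,5-electrocyclisation of a C-vinyl nitrile ylide.

What does the reactant look like along these atoms? It is an open chain of five atoms, C1, N4, C5, C8 and C7. C1 and N4 are joined by a triple bond, N4 and C5 by a single bond, C5 and C8 by a single bond, and C8 and C7 by a double bond. N4 bears a formal positive charge and C5 a formal negative charge. C8 carries one hydrogen, and C7 is a methylene end with two.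

Which atoms become joined? The two ends of the chain: C1-C7 forms. It is the one new bond in the drawing, and no bond breaks.

What happens to the bonds in between? C1-N4, triple in the reactant, is drawn double in the product. C5-C8 rises to a double bond, and C8-C7 drops to a single bond. C5-N4 is drawn single on both sides.

What is new in the product? A five-membered ring closed by C1-C7, with N4 as its one nitrogen, and no formal charge on any atom. The methyl group on C1 and the pyridine ring on C5 now stand on ring atoms.

Electronic energies in the gas phase, barriers from the reactant at its lowest located minimum; both levels on geometries from B3LYP-D3(BJ)/def2-SVP. -2.8 kcal/mol: by so much this step's barrier moves from M06-2X/def2-TZVP, 11.9 kcal/mol, to ωB97M-V/def2-TZVP, 9.1 kcal/mol. Eight of ten of the 39 steps of its class computed alike show a move between -3.2 kcal/mol and -2.6 kcal/mol, with a median of -2.8 kcal/mol: this step lies inside that span. What to allow for on a next step of this class computed alike: 0.4 kcal/mol around the barrier at M06-2X/def2-TZVP with the class's median added, as in eight of ten or more of these steps. On this step itself 11.9 kcal/mol with the median added gives 9.1 kcal/mol, 0.0 kcal/mol from the 9.1 kcal/mol at ωB97M-V/def2-TZVP: within that allowance; without the median added the miss is 2.8 kcal/mol; this step is itself among the 39 steps counted.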